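Which end of the triple bond joins which end of the other molecule, and does the calculation choose between the two ways?

Let's begin with the two molecules as drawn. In `[CH:7]#[N+:4][NH-:6]`, C7 carries one hydrogen and is triply bonded to N4, which bears the formal positive charge. N6, bonded to N4, carries one hydrogen and the formal negative charge. In `COC(OC)[C:3]#[CH:5]`, C3 carries the dimethoxymethyl group, with its two methoxy groups on the carbon next to C3, while C5 carries a hydrogen. The ends of the triple bond are therefore different, and C7 and N6 are the two atoms that can reach them.

This gives a fork. One way is the substituted carbon at carbon path, `[CH:7]#[N+:4][NH-:6].COC(OC)[C:3]#[CH:5]>>COC(OC)[c:3]1[cH:7][n:4][nH:6][cH:5]1`, in which C7-C3 forms and N6-C5 forms. Its product is `COC(OC)c1cn[nH]c1`, with the group on a ring carbon bonded to two other ring carbons. The other way is the substituted carbon at nitrogen path, `[CH:7]#[N+:4][NH-:6].COC(OC)[C:3]#[CH:5]>>COC(OC)[c:3]1[nH:6][n:4][cH:7][cH:5]1`, in which C7-C5 forms and N6-C3 forms. Its product is `COC(OC)[c:3]1[cH:5][cH:7][n:4][nH:6]1`, with the group on a ring carbon bonded to N6. On each path two bonds form and a ring of five atoms closes.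

Three questions are open. How far have the new bonds come at each transition state? What barrier does each path have? Where do the two transition states differ?

Take the bonds of the substituted carbon at carbon path, where the reacting atoms form a ring of five atoms at the transition state. A word on terms comes in here: by bond order is meant the Wiberg bond order in the IAO basis, by charge the IAO charge, at B3LYP-D3(BJ)/def2-SVP. With that settled, C7-C3 stands at 17% of its change in bond order at the transition state of the substituted carbon at carbon path, and N6-C5 stands at 15% of its change in bond order. The reacting atoms of the other path form a ring of five atoms as well. There, C7-C5 stands at 17% of its change in bond order at the transition state of the substituted carbon at nitrogen path, and N6-C3 stands at 15% of its change in bond order.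

Now the energies. Throughout, the level is ωB97M-V/def2-TZVP//B3LYP-D3(BJ)/def2-SVP in the gas phase, the energies are given in electronic energy and a barrier is counted from the separated molecules, unless something else is named. Each path has its barrier: the barrier in electronic energy above the separated molecules at ωB97M-V/def2-TZVP//B3LYP-D3(BJ)/def2-SVP in the gas phase on the substituted carbon at nitrogen path, 6.4 kcal/mol, and that on the substituted carbon at carbon path, 6.6 kcal/mol, are about the same. Set side by side, the barrier in electronic energy above the separated molecules at ωB97M-V/def2-TZVP//B3LYP-D3(BJ)/def2-SVP in the gas phase of the substituted carbon at carbon path and that of the substituted carbon at nitrogen path lie 0.2 kcal/mol apart, which counts as about the same. Can one path be named over the other? The substituted carbon at nitrogen path and the substituted carbon at carbon path lie too close to name a winner.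

Which new bond has come further on each path? At the transition state of the substituted carbon at carbon path, C7-C3 and N6-C5 are about equally far along, and C7-C5 and N6-C3 are about equally far along at the transition state of the substituted carbon at nitrogen path. And where on the path do the transition states stand? The transition state is early in both paths.

Next come the charges on the two end atoms of the molecule with the formal charges: the two paths are about the same in the charge on C7 and the charge on N6, all at the transition state. The carbons of the triple bond remain to be looked at. The calculation shows a charge of -0.08 e on C3 at the transition state of the substituted carbon at carbon path and a charge of -0.20 e on C5. Turning to the other path, the optimised structure has a charge of -0.05 e on C3 at the transition state of the substituted carbon at nitrogen path and a charge of -0.22 e on C5.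

The two products can be compared as well: the reaction energy in electronic energy between the separate, relaxed molecules of the two sides at ωB97M-V/def2-TZVP//B3LYP-D3(BJ)/def2-SVP in the gas phase on the substituted carbon at nitrogen path, -115.4 kcal/mol, is lower than that on the substituted carbon at carbon path, -114.2 kcal/mol. A second pair of barriers can be set beside the earlier pair: the barrier in electronic energy above the separated molecules at B3LYP-D3(BJ)/def2-SVP in the gas phase on the substituted carbon at nitrogen path, 3.1 kcal/mol, and that on the substituted carbon at carbon path, 3.6 kcal/mol, are about the same.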